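`Clc1ccc([N:6]=[N+:7]=[N-:9])cc1.CO[CH:3]=[CH2:2]>>CO[C@H:3]1[N:6](c2ccc(Cl)cc2)[N:7]=[N:9][CH2:2]1` and `Clc1ccc([N:6]=[N+:7]=[N-:9])cc1.O=C[CH:3]=[CH2:2]>>O=C[C@@H:3]1[N:6](c2ccc(Cl)cc2)[N:7]=[N:9][CH2:2]1`.

The two reactions shown share their class: either one, taken from left to right as drawn, is a 1,3-dipolar cycloaddition of an azide to an alkene.

One group is changed between the two: on C3 the methoxy member carries a methoxy group, bound through its oxygen, and the formyl member a formyl group, bound through its carbon. The left-hand side of each reaction holds two molecules. One is the aryl azide common to both, a chain of N6, N7 and N9 with the para-chlorophenyl ring on N6, N7 formally positive and N9 formally negative. The other is the alkene, with its double bond C3-C2 and the changed group on C3. The right-hand side holds a single molecule with a five-membered ring of N6, N7, N9, C2 and C3. Two bonds are new there: N6-C3 forms and N9-C2 forms, and these close the ring. C3-C2 drops to a single bond, N6-N7 drops to a single bond, and the formal charges are gone. No bond of the left-hand side is lost entirely in either member. The changed group sits on an atom whose bonds change: on the alkene carbon C3 on the left-hand side, and on the ring carbon C3, joined to N6 and C2, on the right-hand side.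

The four reaction energies are electronic energies, computed for the gas phase; a difference of 1.0 kcal/mol or less is too close to call; above that, the lower reaction energy is the more negative or less positive one; both reaction energies are defined alike: the difference between the separate, relaxed molecules of the two sides, with the left-hand side subtracted; reactants and products keep the structures optimised at B3LYP-D3(BJ)/def2-SVP, at whichever level their energy is computed.

At M06-2X/def2-TZVP the methoxy member shows a reaction energy of -28.7 kcal/mol, the formyl member one of -24.5 kcal/mol; the two differ by 4.2 kcal/mol, with the methoxy member the lower.

The reaction energies at ωB97M-V/def2-TZVP are -31.8 kcal/mol (the methoxy member) and -27.4 kcal/mol (the formyl member), so that the methoxy member lies 4.4 kcal/mol lower.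

The difference, the formyl member's reaction energy less the methoxy member's, is itself a reaction energy: that of a formal exchange, the formyl member's reaction run forwards and the methoxy member's run backwards.

Putting ωB97M-V/def2-TZVP in place of M06-2X/def2-TZVP shifts the methoxy member's reaction energy by -3.1 kcal/mol and the formyl member's by -2.9 kcal/mol; the difference reads +4.2 kcal/mol at M06-2X/def2-TZVP and +4.4 kcal/mol at ωB97M-V/def2-TZVP and so changes by 0.2 kcal/mol.

Within the class (490 counted pairs from 505 reactions), by size, reaction energies shift by 3.4 kcal/mol in the median and differences change by 0.2 kcal/mol; eight in ten differences change by no more than 0.4 kcal/mol; 333 pairs can be ranked at M06-2X/def2-TZVP, and at ωB97M-V/def2-TZVP the ranking is unchanged in 317, reversed in none and lost, as too close, in 16; this pair is part of that count.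

In the case of one more pair from this class, no correction is applied: the difference at M06-2X/def2-TZVP is taken over at ωB97M-V/def2-TZVP, and eight times out of ten that misses by 0.4 kcal/mol or less; in 317 of the 333 ranked pairs the lower member stays the same; for a single reaction energy the median shift is 3.4 kcal/mol, two times the difference's 0.2 kcal/mol or more; the accuracy of either level is not what these counts test.

This pair: a change of 0.2 kcal/mol in the difference, within the 0.4 kcal/mol that covers eight pairs in ten; the ranking is the same both times: the methoxy member lies lower at M06-2X/def2-TZVP and at ωB97M-V/def2-TZVP.

How often such an estimate holds was counted on some computed cases of the class; for further cases it may hold less often.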